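What has to be known, and what can be read without any calculation? Begin with the drawings. The azide `N#CC[N:9]=[N+:8]=[N-:4]` is a chain of three nitrogens: N9 carries a methylene group bearing the cyano group, N8 stands in the middle, and N4 is the bare end of the chain. The partner `C=CC[CH:2]=[CH2:3]` has two carbon-carbon double bonds, separated by one methylene group. Take the reacting double bond as C2 to C3. C3 is a plain methylene end, while C2 bears the allyl group, and the double bond of that group stays as drawn in both products.

Two ends of the azide meet two different ends of the alkene, and the drawings allow two pairings. On the substituted carbon at terminal nitrogen path, `N#CC[N:9]=[N+:8]=[N-:4].C=CC[CH:2]=[CH2:3]>>C=CC[C@@H:2]1[N:4]=[N:8][N:9](CC#N)[CH2:3]1`, N9-C3 forms and N4-C2 forms. On the substituted carbon at substituted nitrogen path, `N#CC[N:9]=[N+:8]=[N-:4].C=CC[CH:2]=[CH2:3]>>C=CC[C@H:2]1[N:9](CC#N)[N:8]=[N:4][CH2:3]1`, N9-C2 forms and N4-C3 forms. In each product, C2-C3 drops to a single bond and N9-N8 drops to a single bond. The ring drawn in each product holds five atoms: N9, N8, N4, C2 and C3.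

The drawings stop there, and several questions stay open. What does each transition state look like? How high does each one stand? Does the gap between the two allow a path to be named at all?

Two measures describe a transition state: the distances across the forming bonds and the bond orders. Bond orders are Wiberg bond orders in the IAO basis, at B3LYP-D3(BJ)/def2-SVP.

Take the substituted carbon at terminal nitrogen path, where the reacting atoms form a ring of five atoms at the transition state. What separates the reacting ends there? N9-C3 at the transition state of the substituted carbon at terminal nitrogen path, 2.18 Å, and N4-C2, 2.17 Å, are about the same. And what do the bond orders add? The two forming bonds have made 33% of their change in bond order on average at the transition state of the substituted carbon at terminal nitrogen path.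

Now the other pairing, where C2 meets N9 and C3 meets N4. The reacting atoms again form a ring of five atoms. How do its distances compare? N9-C2 at the transition state of the substituted carbon at substituted nitrogen path, 2.20 Å, is longer than N4-C3, 2.09 Å. The bond orders come next. The two forming bonds have made 35% of their change in bond order on average at the transition state of the substituted carbon at substituted nitrogen path.

Geometry leaves the height of each transition state open, and that needs an energy. The level is ωB97M-V/def2-TZVP//B3LYP-D3(BJ)/def2-SVP in the gas phase and the energies are given in electronic energy, unless something else is named; a barrier is counted from the separated molecules. With that convention in place, here are the two paths side by side: the barrier in electronic energy above the separated molecules at ωB97M-V/def2-TZVP//B3LYP-D3(BJ)/def2-SVP in the gas phase on the substituted carbon at substituted nitrogen path, 18.7 kcal/mol, and that on the substituted carbon at terminal nitrogen path, 17.7 kcal/mol, are about the same.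

Can such a gap carry a verdict? The barrier in electronic energy above the separated molecules at ωB97M-V/def2-TZVP//B3LYP-D3(BJ)/def2-SVP in the gas phase of the substituted carbon at terminal nitrogen path and that of the substituted carbon at substituted nitrogen path lie 1.0 kcal/mol apart, which counts as about the same. The calculation is plain on this point: the substituted carbon at terminal nitrogen path and the substituted carbon at substituted nitrogen path lie too close to name a winner.

Does anything still set the two transition states apart? One question is where they stand along their paths. The transition state is early in both paths. A further question is how evenly the two forming bonds change. The synchronicity at the transition state of the substituted carbon at substituted nitrogen path, 0.87, is smaller than that at the transition state of the substituted carbon at terminal nitrogen path, 0.97.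

What about the two products, each with its ring of five atoms? The reaction energy in electronic energy between the separate, relaxed molecules of the two sides at ωB97M-V/def2-TZVP//B3LYP-D3(BJ)/def2-SVP in the gas phase on the substituted carbon at substituted nitrogen path, -35.7 kcal/mol, and that on the substituted carbon at terminal nitrogen path, -35.1 kcal/mol, are about the same.

One check remains: does the comparison of barriers depend on the method used for the energies? The method that supplied the geometries gives its own pair of values. The barrier in electronic energy above the separated molecules at B3LYP-D3(BJ)/def2-SVP in the gas phase on the substituted carbon at substituted nitrogen path, 11.4 kcal/mol, and that on the substituted carbon at terminal nitrogen path, 11.6 kcal/mol, are about the same.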